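The methoxycarbonyl member is drawn as `COC(=O)[C@H:1]1[CH:6]=[CH:4][CH:3]=[CH:5]1>>COC(=O)[C:1]1=[CH:6][CH:4]=[CH:3][CH2:5]1`, and the cyano member as `N#C[C@H:1]1[CH:6]=[CH:4][CH:3]=[CH:5]1>>N#C[C:1]1=[CH:6][CH:4]=[CH:3][CH2:5]1`. The two reactions drawn here belong to one class: read from left to right, each is a [1,5]-sigmatropic hydrogen shift.

The single change between the two structures is the group on C1: a methoxycarbonyl group in the methoxycarbonyl member, a cyano group in the cyano member. Each reactant is a substituted cyclopentadiene, a five-membered carbon ring with two double bonds. C1 is its one saturated ring carbon; it carries H1 and the varied group and is bonded to C6 and C5, while the double bonds lie at C6-C4 and C3-C5. In both members H1-C5 forms and H1-C1 breaks, so H1 ends on a ring neighbour of C1. C1-C6 and C4-C3 each rise to a double bond, and C6-C4 and C3-C5 each drop to a single bond. The varied group stands directly on C1, the atom that loses its bond to H1. Each product is again a cyclopentadiene, with the group on the doubly bonded C1 and a methylene at C5 next to it.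

Each structure is optimised at B3LYP-D3(BJ)/def2-SVP, and the harmonic frequencies are computed on it at the same level; for either member a barrier is the height above the reactant at its lowest located minimum; the numbers compared are barriers at B3LYP-D3(BJ)/def2-SVP in the gas phase; two barriers that lie 1.0 kcal/mol or less apart count as too close to call; the zero-point-corrected energy is the electronic energy plus the zero-point energy of the harmonic vibrations. The barriers in electronic energy are 21.2 kcal/mol for the methoxycarbonyl member and 22.7 kcal/mol for the cyano member: the methoxycarbonyl member has the lower one, by 1.5 kcal/mol. In the zero-point-corrected energy the barrier is 19.1 kcal/mol for the methoxycarbonyl member and 20.5 kcal/mol for the cyano member; the methoxycarbonyl member's is the lower by 1.4 kcal/mol. With the change of the kind of energy the methoxycarbonyl member's barrier moves by -2.1 kcal/mol and the cyano member's by -2.2 kcal/mol: the gap (the cyano member's barrier less the methoxycarbonyl member's) goes from +1.5 kcal/mol to +1.4 kcal/mol and so moves by 0.1 kcal/mol. Among 146 counted pairs that 105 reactions of the class form, a barrier's move has a median size of 3.0 kcal/mol, a gap's move one of 0.1 kcal/mol, and eight of ten gaps move by no more than 0.2 kcal/mol; of the 58 pairs whose gap is called in electronic energy, the order is kept in the zero-point-corrected energy by 56, turned round by none and too close to call for 2; this pair is one of those counted. If a further pair of this class is in question, carry the gap over from electronic energy to the zero-point-corrected energy unchanged and allow 0.2 kcal/mol, which covers eight cases of ten; against a gap's 0.1 kcal/mol, a barrier's own median move is 3.0 kcal/mol: twice as much or more; these numbers are on the change of the kind of energy alone, not on how true the harmonic treatment is. For this pair the gap's move is 0.1 kcal/mol: within the 0.2 kcal/mol of eight in ten; the order of the two holds, with the methoxycarbonyl member the lower in electronic energy as in the zero-point-corrected energy.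

How often such an estimate holds was counted on some computed cases of the class; for further cases it may hold less often.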